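Hydrogen is all that the end atoms of `[CH:1]#[N+:4][NH-:2]` carry: C1 bears one hydrogen, N2 bears one hydrogen, and the central N4 bears none. In `CO[C@H](C)[CH:6]=[O:7]` the aldehyde carbon C6 bears one hydrogen and is joined to a stereogenic carbon that holds a methoxy group, a methyl group and a hydrogen. The reaction as drawn is `[CH:1]#[N+:4][NH-:2].CO[C@H](C)[CH:6]=[O:7]>>CO[C@H](C)[C@@H:6]1[NH:2][N:4]=[CH:1][O:7]1`. The step drawn here, read from left to right, is a 1,3-dipolar cycloaddition of a nitrile imine to a carbonyl group. In the nitrile imine, C1 is triply bonded to N4, which carries a formal positive charge, and N2, on the other side of N4, carries a formal negative charge. The aldehyde supplies the double bond between C6 and O7. Two bonds form: C1-O7 joins the end carbon of the nitrile imine to the carbonyl oxygen, and N2-C6 joins its end nitrogen to the carbonyl carbon. In the same step C1-N4 drops to a double bond and O7-C6 drops to a single bond. The stereogenic carbon next to C6 takes part in none of these changes, and its methoxy and methyl groups stay in place as drawn. At the saddle point the reacting atoms C1, N4, N2, C6 and O7 form a ring of five atoms. The product `CO[C@H](C)[C@@H:6]1[NH:2][N:4]=[CH:1][O:7]1` contains a five-membered ring of O7, C1, N4, N2 and C6 and has no formal charges. In it C1 keeps its hydrogen and now bears O7, N2 keeps its hydrogen and now bears C6, and C6 is a new stereocentre, drawn with one defined configuration. The geometries come from B3LYP-D3(BJ)/def2-SVP; the barriers, electronic energies in the gas phase, count from the separated molecules. This step's barrier is 4.1 kcal/mol at B3LYP-D3(BJ)/def2-SVP and 6.5 kcal/mol at B3LYP-D3(BJ)/def2-TZVP: it moves by +2.4 kcal/mol. In its class, 35 steps computed alike, the same change comes to +2.9 kcal/mol in the median and to between +2.4 kcal/mol and +4.7 kcal/mol in eight of ten: this step lies at the lower edge of that span. Add the class's median to a barrier at B3LYP-D3(BJ)/def2-SVP: in eight of ten or more of these steps the sum lay within 1.8 kcal/mol of the barrier at B3LYP-D3(BJ)/def2-TZVP; on a next step of the class allow for as much. This step's own sum, 7.0 kcal/mol, misses its barrier at B3LYP-D3(BJ)/def2-TZVP by 0.5 kcal/mol: within the allowance; without the median added the miss is 2.4 kcal/mol; this step is itself among the 35 steps counted.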